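Reading the groups off the drawing `N=[C:9]=[N:2]/[CH:5]=[CH:6]/N>>[H]/N=[C:9]1\[N:2]=[CH:5][CH:6]1N`: C9 is the central carbon of a carbodiimide unit, double-bonded to N2 on one side and to an unlabelled imino nitrogen with one hydrogen on the other, while C6 carries a primary amino group and one hydrogen. What changes in this step is this: a carbon-carbon bond forms, a carbon-nitrogen single bond becomes a double bond, a carbon-carbon double bond becomes a single bond and a carbon-nitrogen double bond becomes a single bond; the class of this step holds steps that start from one molecule, taken from a public data set and computed anew, that share one pattern of such changes with it. The class takes in which changing bonds share an atom and leaves out all else in a structure; in size the members go up to 10 non-hydrogen atoms. The reactant is a single open chain with no ring: imino nitrogen, C9, N2, C5, C6, amino nitrogen. C5 carries one hydrogen and stands between N2 and C6, with a double bond to C6 as drawn. N2 bears no hydrogen and links the carbodiimide unit to that alkene. N2 and C5 are the two atoms between C9 and C6, so joining those two ends closes a ring. Note to self on the bookkeeping: C6-C9 is the new bond, C5-C6 drops to a single bond, C5-N2 rises to a double bond and N2-C9 drops to a single bond. At the saddle point the reacting atoms form a ring of four atoms. The product holds a four-membered ring of C9, N2, C5 and C6: C6 now bears the amino group, a hydrogen and its two ring bonds, C5 a hydrogen and the double bond to N2, and C9 the imino group outside the ring. On geometries from B3LYP-D3(BJ)/def2-SVP throughout: electronic energies in the gas phase, with barriers from the minimum at the reactant end of the path. The barrier of this step: 40.9 kcal/mol at M06-2X/def2-TZVP; 38.1 kcal/mol at ωB97M-V/def2-TZVP; the move, -2.8 kcal/mol. That move has a median of -2.1 kcal/mol in its class (289 steps computed alike) and runs from -2.8 kcal/mol to -1.5 kcal/mol in eight of ten: this step lies at the lower edge of that span. Take the barrier at M06-2X/def2-TZVP of a next step computed alike and add the median of its class; the barrier at ωB97M-V/def2-TZVP should lie within 0.7 kcal/mol of that: eight of ten or more of the counted steps lay inside. This step itself: 40.9 kcal/mol at M06-2X/def2-TZVP against 38.1 kcal/mol at ωB97M-V/def2-TZVP, 2.8 kcal/mol apart; with the median added 38.8 kcal/mol, 0.7 kcal/mol apart: within the allowance. The 289 steps counted include this step.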